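Question: how high is the barrier for closing `N[c:4]1[cH:5][c:7](O)[cH:8][nH]1` to the bicyclic `NC12C=C(O)C1N2`, how long is the forming bond at the transition state, and where on the path does that transition state lie?

The forecaster could see the two drawn structures, the list of bonds that change, and the method to be used. It could see no energy, no distance and no bond order from the calculation.

The drawn structures say this. The reactant is a five-membered ring that holds one nitrogen atom, with an amino group on C4 and a hydroxy group on C7. C4 and C8 are the two ring carbons next to the ring nitrogen. In the step C4-C8 forms. The new bond splits the ring into a three-membered ring of the nitrogen, C4 and C8, and a four-membered ring of C4, C5, C7 and C8. No bond is broken, and the labelled reaction is `N[c:4]1[nH][cH:8][c:7](O)[cH:5]1>>N[C:4]12N[CH:8]1[C:7](O)=[CH:5]2`.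

The forecaster reasoned that the ring would give up its delocalization and that two small rings would have to be paid for. It therefore expected the product to lie high above the reactant and the barrier to be very large. It also thought that a closure of this type would be disfavoured by orbital symmetry, which should add to the cost. The forecaster argued that the amino and hydroxy groups could steady the character developing at C4 and along C5 to C7, so the barrier should come down somewhat. The forecaster concluded that a product so high in energy should pull the transition state toward itself. It expected the electronic reorganization to wait until the geometry would be almost bicyclic, with the new bond already on its way.

Now the geometry of the saddle point. The calculation gives a C4-C8 distance of 1.83 Å at the transition state, and the mode that crosses it has a single imaginary frequency of 481i cm-1. At the far end the calculation gives a C4-C8 distance of 1.49 Å at the product end of the path. For the electronic side, the charges are IAO charges and the bond orders are of Wiberg's kind, in the IAO basis, at B3LYP-D3(BJ)/def2-SVP. The calculation gives a C4-C8 bond order of 0.52 at the transition state, and C4-C8 stands at 51% of its change in bond order. Around the four-membered ring it gives a C7-C8 bond order of 1.04, a C7-C5 bond order of 1.65 and a C4-C5 bond order of 0.98. On the course of the changes, along the path the bonds change in one stage. The two atoms that join are polarized: the calculation gives a charge of 0.32 e on C4 at the transition state and a charge of -0.33 e on C8.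

For the energies, the level is ωB97M-V/def2-TZVP//B3LYP-D3(BJ)/def2-SVP in the gas phase and the energies are given in electronic energy, unless something else is named; a barrier is counted from the minimum at the reactant end of the path. The calculation gives an 80.9 kcal/mol barrier in electronic energy above the minimum at the reactant end of the path at ωB97M-V/def2-TZVP//B3LYP-D3(BJ)/def2-SVP in the gas phase. For the whole step it gives a reaction energy of 68.2 kcal/mol in electronic energy between the minima at the two ends of the path at ωB97M-V/def2-TZVP//B3LYP-D3(BJ)/def2-SVP in the gas phase.

The verdicts come item by item. On the height: the blind forecast of 62.0 kcal/mol for the barrier in electronic energy above the minimum at the reactant end of the path at ωB97M-V/def2-TZVP//B3LYP-D3(BJ)/def2-SVP in the gas phase came out 18.9 kcal/mol too low. On the forming bond: the blind forecast of 1.98 Å for C4-C8 at the transition state came out 0.15 Å too long, which counts as a hit. On the place along the path: the blind forecast that the transition state would be late does not hold: the transition state is central.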